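`C[C@H:5]1[CH:9]=[C:7](F)[CH2:2][S:4]1(=O)=O>>C/[CH:5]=[CH:9]\[C:7](F)=[CH2:2].O=[S:4]=O`

`C[C:7]1=[CH:9][C@H:5](C)[S:4](=O)(=O)[CH2:2]1>>C[C:7](/[CH:9]=[CH:5]\C)=[CH2:2].O=[S:4]=O`

Taken from left to right as drawn, the one reaction is a cheletropic loss of sulfur dioxide from a 3-sulfolene to a diene and so is the other.

The fluoro member and the methyl member share their reacting core: each left-hand side is a five-membered ring of S4, C5, C9, C7 and C2, with two oxygens on S4, a methyl group on C5 and a double bond between C9 and C7. Each right-hand side consists of two separate molecules: an open-chain diene with the carbon chain C5, C9, C7, C2, and sulfur dioxide around S4. C5-S4 breaks and C2-S4 breaks, which opens the ring. C5-C9 rises to a double bond, C7-C2 rises to a double bond, and C9-C7 drops to a single bond. The one changed group stands on C7: a fluoro group in the fluoro member, a methyl group in the methyl member. On the left-hand side it sits directly on a ring atom whose bonds change, next to C2, the carbon bonded to S4. On the right-hand side it sits on C7 as an inner atom of the diene, between the new single bond to C9 and the new double bond to C2.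

The four numbers rest on the structures optimised at B3LYP-D3(BJ)/def2-SVP; reaction energies are ranked with their signs, the more negative being the lower, and not ranked at 1.0 kcal/mol or less apart; the reaction energies compared are electronic ones, for the gas phase; right-hand side less left-hand side, taken between the separate, relaxed molecules of the two sides: that is either member's reaction energy.

Taken at B3LYP-D3(BJ)/def2-SVP, the reaction energy is 5.5 kcal/mol in the fluoro member's case and 13.0 kcal/mol in the methyl member's: a difference of 7.5 kcal/mol, and the fluoro member lies lower.

The reaction energies at B3LYP-D3(BJ)/def2-TZVP are 10.6 kcal/mol (the fluoro member) and 17.3 kcal/mol (the methyl member); the fluoro member's reaction energy is the lower of the two, by 6.7 kcal/mol.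

Subtracting the fluoro member's reaction energy from the methyl member's gives the energy of a formal exchange: the methyl member's reaction forwards, the fluoro member's backwards.

From B3LYP-D3(BJ)/def2-SVP to B3LYP-D3(BJ)/def2-TZVP, +5.1 kcal/mol is the shift of the fluoro member's reaction energy and +4.3 kcal/mol that of the methyl member's; the difference was +7.5 kcal/mol and becomes +6.7 kcal/mol: a change of 0.8 kcal/mol.

From 293 reactions of this class 397 pairs were formed and counted: the median shift of a reaction energy is 4.3 kcal/mol in size, the median change of a difference 0.5 kcal/mol; eight in ten differences change by 1.1 kcal/mol or less; of 300 pairs with a lower member at B3LYP-D3(BJ)/def2-SVP, that member is still the lower at B3LYP-D3(BJ)/def2-TZVP in 274, the other one in none, and the call is too close in 26; this pair was itself counted.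

If a further pair from the class is to be judged, take the difference at B3LYP-D3(BJ)/def2-TZVP to be its value at B3LYP-D3(BJ)/def2-SVP: within 1.1 kcal/mol of that value eight times out of ten; the ranking is kept in 274 of 300 ranked pairs; one reaction energy alone shifts by 4.3 kcal/mol in the median, at least double the 0.5 kcal/mol of a difference; the 1.1 kcal/mol reflects how the differences scatter, not how accurate either level is.

In this pair the difference changes by 0.8 kcal/mol, within the rule's 1.1 kcal/mol; and the fluoro member keeps the lower reaction energy from B3LYP-D3(BJ)/def2-SVP to B3LYP-D3(BJ)/def2-TZVP.

How often such an estimate holds was counted on some computed cases of the class; for further cases it may hold less often.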